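`Fc1ccccc1[C:5]#[N+:2][O-:8].C[C:7](C)=[CH2:9]`

The drawn structures show a linear carbon-nitrogen-oxygen unit, C5, N2 and O8, with a formal positive charge on N2 and a negative one on O8. C5 carries a phenyl ring that has a fluorine next to the point of attachment. The other molecule is an alkene in which C7 bears two methyl groups and C9 is a plain methylene end. To fix the names, partner A is `[O-:8][N+:2]#[C:5]c1ccccc1F`, which bears N2, C5 and O8, and partner B is `[CH2:9]=[C:7](C)C`, which bears C7 and C9. The product `C[C:7]1(C)[CH2:9][O:8][N:2]=[C:5]1c1ccccc1F` is a ring of five atoms as drawn. Two bonds form: C5-C7 is a new bond between carbons, and O8-C9 closes the ring at the methylene end. In the same step C5-N2 drops to a double bond and C7-C9 drops to a single bond.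

From the structures alone, the forecaster expected both new bonds to be made in a single passage but unevenly. The forecaster reasoned that the two methyl groups on C7 and the aryl ring on C5 would push each other apart, so that C5-C7 should stay the longer contact. It thought that the methyl groups could support some positive character on C7, so that O8-C9 would run ahead. For the height of the climb, the forecaster assumed that the cost of bringing the molecules together would already be paid in the complex.

What does the saddle point look like? The reacting atoms form a ring of five atoms there, and the optimised structure shows lengths of 2.23 Å for C5-C7 and 2.23 Å for O8-C9 at the transition state. On the carbon-carbon contact, the forecast of 2.35 Å for C5-C7 came out 0.12 Å too long, which counts as a hit. The forecast of 2.15 Å for O8-C9 came out 0.08 Å too short, which counts as a hit. How far each bond has come is a matter of bond order, and bond orders are Wiberg bond orders in the IAO basis and charges are IAO charges, at B3LYP-D3(BJ)/def2-SVP. In these terms the bond order of C5-C7 at the transition state, 0.29, and that of O8-C9, 0.27, are about the same. As to which bond is ahead, the blind forecast that O8-C9 would be further along than C5-C7 at the transition state stays open: the calculation does not settle it. The alkene and the dipole keep much of their multiple bonding, with a bond order of 1.58 for C7-C9 at the transition state and a bond order of 2.06 for C5-N2. On the whole, the two forming bonds have made 30% of their change in bond order on average, and the saddle point is early.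

Which molecule pays for reaching this shape? For all energies, barriers are counted from the complex of the two partners; unless something else is named they are given in free energy (harmonic, 1 M), in the gas phase, at ωB97M-V/def2-TZVP//B3LYP-D3(BJ)/def2-SVP. The breakdown says that the 22.1 kcal/mol of electronic energy to distort partner A, the 7.6 kcal/mol of electronic energy to distort partner B and the electronic interaction energy of -16.9 kcal/mol between them add up to the barrier of 12.8 kcal/mol in electronic energy above the separated molecules at B3LYP-D3(BJ)/def2-SVP in the gas phase.

How high, then, is the barrier itself? The calculation finds a 24.9 kcal/mol barrier in free energy (harmonic, 1 M) above the complex of the two partners at ωB97M-V/def2-TZVP//B3LYP-D3(BJ)/def2-SVP in the gas phase. Against this value, the blind forecast of 14.0 kcal/mol for the barrier in free energy (harmonic, 1 M) above the complex of the two partners at ωB97M-V/def2-TZVP//B3LYP-D3(BJ)/def2-SVP in the gas phase came out 10.9 kcal/mol too low.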